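A student asks: in the step `C[B:3](C)[C@H:5]1[CH:6]=[CH:2][CH:4]=[C:8]1c1cccc(F)c1>>C[B:3](C)[C@@:8]1(c2cccc(F)c2)[CH:5]=[CH:6][CH:2]=[CH:4]1`, how high is the barrier, and what does the transition state look like?

The forecaster's first thought on seeing these structures was that the dimethylboryl group would leave C5 and land on the neighbouring ring carbon C8, while the double bonds of the ring would walk by one position. The step drawn here, read from left to right, is a [1,5]-sigmatropic shift of a boryl group around a cyclopentadiene ring.

Take the drawing slowly, since you can read all of this yourself. The ring has five carbons, in the order C5, C6, C2, C4 and C8, and C8 closes back onto C5. On the left, C5 bears the boron and one hydrogen, and C8 bears the fluorophenyl group. The ring double bonds on that side are C2-C6 and C8-C4. On the right, B3-C8 forms and B3-C5 breaks. C2-C6 and C8-C4 each drop to a single bond, while C5-C6 and C4-C2 each rise to a double bond. C8 now carries both the boron and the aryl ring, and C5 keeps its hydrogen.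

The forecaster pictured the boron bridging C5 and C8 in the transition state. It reasoned that the empty p orbital on boron should overlap with the pi system of the ring. The forecaster reasoned that the product should lie above the reactant, with C8 turned into a saturated quaternary centre and the aryl ring cut off from its conjugation with the diene. The forecaster concluded that the transition state should be late, with B3-C8 already shorter than B3-C5. The forecaster expected both partial bonds to be stretched beyond a normal boron-carbon single bond. It reasoned that the boron need not move far between two neighbouring ring carbons. The forecaster judged that the vacant orbital should keep the barrier low, below what a carbon or hydrogen shift on the same ring would need.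

Now we can open the calculation and go through it one item at a time, starting with the height of the climb. A word on the convention: energies are given in free energy (low modes after Grimme, 1 atm) at B3LYP-D3(BJ)/def2-TZVP//B3LYP-D3(BJ)/def2-SVP in the gas phase, unless something else is named, and a barrier is counted from the reactant at its lowest located minimum. The climb comes to a 10.9 kcal/mol barrier in free energy (low modes after Grimme, 1 atm) above the reactant at its lowest located minimum at B3LYP-D3(BJ)/def2-TZVP//B3LYP-D3(BJ)/def2-SVP in the gas phase. The blind forecast of 13.0 kcal/mol for the barrier in free energy (low modes after Grimme, 1 atm) above the reactant at its lowest located minimum at B3LYP-D3(BJ)/def2-TZVP//B3LYP-D3(BJ)/def2-SVP in the gas phase lies 2.1 kcal/mol over the calculated value. The step as drawn also carries an 8.1 kcal/mol reaction energy in free energy (low modes after Grimme, 1 atm) between the separate, relaxed molecules of the two sides at B3LYP-D3(BJ)/def2-TZVP//B3LYP-D3(BJ)/def2-SVP in the gas phase.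

Next come the two bonds at boron, and we take the forming one to begin with. The path ends with B3-C8 at 1.64 Å at the product end of the path. Its saddle point has B3-C8 at 1.76 Å at the transition state. The forecast of 1.96 Å for B3-C8 is 0.20 Å longer than the calculated value. The breaking bond starts from B3-C5 at 1.61 Å at the reactant end of the path. The optimised saddle point has B3-C5 at 1.87 Å at the transition state. The forecast of 2.03 Å for B3-C5 is 0.16 Å longer than the calculated value. B3-C5 at the transition state, 1.87 Å, is longer than B3-C8, 1.76 Å.

The remaining question is how far the bonds have come at the saddle point, and here the numbers need a definition: bond orders are Wiberg bond orders in the IAO basis and charges are IAO charges, at B3LYP-D3(BJ)/def2-SVP. Start at the boron, where the structure has a bond order of 0.57 for B3-C8 at the transition state and a bond order of 0.44 for B3-C5. Then look round the ring, which has a bond order of 1.37 for C5-C6 and a bond order of 1.52 for C4-C2. The ring also has a bond order of 1.19 for C8-C4 and a bond order of 1.37 for C2-C6.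

Then come the charges on the three atoms at the centre of the step, each beside its starting value. For the boron, the path opens with a charge of 0.34 e on B3 at the reactant end of the path and reaches a charge of 0.29 e on B3 at the transition state. For the ring carbon that starts with the boron, the sequence is a charge of -0.24 e on C5 at the reactant end of the path and then a charge of -0.19 e on C5 at the transition state. For its neighbour, the sequence is a charge of 0.01 e on C8 at the reactant end of the path and then a charge of -0.06 e on C8 at the transition state.

Now put the bond orders on a scale from one end of the path to the other. B3-C8 has made 69% of its change in bond order. B3-C5 has made 61% of its change in bond order. On average the two forming and breaking bonds stand at 65% of their change in bond order. The blind forecast that the transition state would be late holds: the saddle point is late.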